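Notes to self on one step. Start from the drawing: `Clc1ccc(C[C:1]#[CH:6])cc1.C[S:3][OH:4]>>C[S@:3](/[CH:6]=[CH:1]/Cc1ccc(Cl)cc1)=[O:4]`. C6 is the terminal alkyne carbon and carries its own hydrogen; its triple-bond neighbour C1 carries a methylene group leading to a para-chlorophenyl ring. On the other molecule, S3 bears a methyl group and O4, and O4 bears H4. No bond changes at the ring or at the chlorine. The step drawn here, read from left to right, is a syn addition of a sulfenic acid to an alkyne over five centres, giving the vinyl sulfoxide. Partner A is `[CH:6]#[C:1]Cc1ccc(Cl)cc1`, which bears C1 and C6, and partner B is `C[S:3][OH:4]`, which bears H4, S3 and O4.

Bond count from the structures: two bonds form, C1-H4 and C6-S3, and one breaks, O4-H4. As drawn, C1-C6 drops to a double bond and S3-O4 rises to a double bond. In the product, C1 holds the former H4 and the methylene group, while C6 holds S3 and its own hydrogen. Open questions: how long are the three bonds at the saddle point, how far has each come, and does the path have one stage or two? Which partner gives electrons? How high is the climb, and where does the step end?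

By bond order is meant the Wiberg bond order in the IAO basis, by charge the IAO charge, at B3LYP-D3(BJ)/def2-SVP. The optimised saddle point has a single imaginary frequency of 926i cm-1 and lengths of 1.45 Å for C1-H4 and 2.35 Å for C6-S3 and 1.16 Å for O4-H4 at the transition state. How far has each bond come? C1-H4 has covered 37% of the way to its product bond order, C6-S3 has covered 46% of the way to its product bond order, and O4-H4 has covered 38% of the way to its product bond order. The three forming and breaking bonds have made 41% of their change in bond order on average, and this is a central transition state. For the hydrogen transfer, along the path O4-H4 and C1-H4 change together, and O4-H4 and C1-H4 are about equally far along at the transition state. And the whole path? Along the path the bonds change in one stage, with a synchronicity of 0.93 at the transition state. What moves in the imaginary mode? C1-H4 makes up 55% of the stretching of the three forming and breaking bonds in the imaginary mode, and O4-H4 makes up 44% of the stretching of the three forming and breaking bonds in the imaginary mode.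

Now the electrons. Partner B has given up 0.17 e of charge at the transition state, and partner A has taken up 0.17 e of charge at the transition state. The atom to check is S3, with 0.33 e on S3 at the reactant end of the path, then 0.63 e on S3 at the transition state. And the frontier orbitals? The gap from the HOMO of partner A to the LUMO of partner B at B3LYP-D3(BJ)/def2-SVP, 6.6 eV, is larger than the gap from the HOMO of partner B to the LUMO of partner A at B3LYP-D3(BJ)/def2-SVP, 5.4 eV.

Now the energies. Energies are given in electronic energy at PBE0-D3(BJ)/def2-TZVP//B3LYP-D3(BJ)/def2-SVP in the gas phase, unless something else is named, and a barrier is counted from the complex of the two partners. The step costs a 15.7 kcal/mol barrier above the complex of the two partners, in electronic energy at PBE0-D3(BJ)/def2-TZVP//B3LYP-D3(BJ)/def2-SVP in the gas phase. What does bending the partners into shape cost? The electronic distortion energy of partner A at B3LYP-D3(BJ)/def2-SVP in the gas phase, 19.2 kcal/mol, and that of partner B, 19.1 kcal/mol, are about the same. Against that stands an electronic interaction energy of -28.9 kcal/mol between the two distorted partners at the transition state at B3LYP-D3(BJ)/def2-SVP in the gas phase. Where does the step end? The calculation arrives at a reaction energy between the minima at the two ends of the path, in electronic energy at PBE0-D3(BJ)/def2-TZVP//B3LYP-D3(BJ)/def2-SVP in the gas phase that comes to -30.2 kcal/mol. On the same geometries the more reliable ωB97M-V/def2-TZVP gives this step a barrier of 22.9 kcal/mol and a reaction energy of -23.9 kcal/mol.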